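Student: Looking at `C[C:5](=[O:9])[SiH2:8]c1ccco1>>C[C:5][O:9][SiH2:8]c1ccco1`, which bonds have to be made and which have to be broken?

Tutor: Two bonds are at stake: Si8-O9 is the new bond on the product side, and Si8-C5 breaks. As drawn, from left to right, this step is a 1,2-shift of silicon from carbon to oxygen in an acylsilane. Take the reactant on the left. C5 is a carbonyl carbon, with a double bond to O9, a single bond to a methyl group and a single bond to Si8. Si8 carries two hydrogens and a furan ring, attached at the ring carbon next to the ring oxygen. That ring has five atoms, one of them oxygen. Now the product on the right. O9 stands between C5 and Si8, with a single bond to each, and C5-O9 drops to a single bond. As drawn, C5 has only two neighbours, the methyl carbon and O9, and it carries no hydrogen. Neither molecule bears a formal charge.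

By reaction energy is meant the difference between the reactant and the product, each at its lowest located minimum; only the level of the energy changes: the geometries are those of B3LYP-D3(BJ)/def2-SVP; the comparison is of electronic energies in the gas phase. For this step the calculation gives a reaction energy of 33.4 kcal/mol at B3LYP-D3(BJ)/def2-SVP and of 30.3 kcal/mol at B3LYP-D3(BJ)/def2-TZVP: the reaction energy shifts by -3.1 kcal/mol. Over 105 counted steps of this class, shifts run from -4.2 kcal/mol to -3.3 kcal/mol in eight cases of ten, with a median of -3.7 kcal/mol; this step is among those counted and lies over that span. Given a further step of the class, the reaction energy at B3LYP-D3(BJ)/def2-TZVP is estimated as the one at B3LYP-D3(BJ)/def2-SVP less 3.7 kcal/mol, give or take 0.5 kcal/mol, as far as that span reaches from the median; that margin is on the change of level alone. Applied to this step, the rule turns 33.4 kcal/mol into 29.7 kcal/mol (less 3.7 kcal/mol); the value computed at B3LYP-D3(BJ)/def2-TZVP is 30.3 kcal/mol; 0.6 kcal/mol apart, outside the margin.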